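`Br[C:1]#[N+:4][O-:3].O=C1CCC[CH:9]=[C:6]1Cl>>O=C1CCC[C@H:9]2[C:1](Br)=[N:4][O:3][C@@:6]12Cl`

`Br[C:1]#[N+:4][O-:3].CO[C:6]1=[CH:9]CCCC1=O>>CO[C@@:6]12C(=O)CCC[C@@H:9]1[C:1](Br)=[N:4][O:3]2`

The two reactions drawn here belong to one class: read from left to right, each is a 1,3-dipolar cycloaddition of a nitrile oxide to an alkene.

The single change between the two structures is the group on C6: a chlorine atom in the chloro member, a methoxy group, joined through its oxygen, in the methoxy member. Everything else in the drawings is the same. Each drawing has two partners. One is bromonitrile oxide, a chain of bromine, C1, N4 and O3, with a positive charge on N4 and a negative charge on O3. The other is a cyclohexenone: a six-membered carbon ring with a ketone, its ring double bond running between C6 and C9. C6 stands directly next to the ketone carbon, and C9 carries one hydrogen. In both members two bonds form, C1-C9 and O3-C6, and no bond breaks. C1-N4 drops from a triple to a double bond, and C9-C6 drops to a single bond. The changed group sits right on a reacting atom: C6 takes the new bond to O3 and keeps its chlorine or methoxy group. Bromine stays on C1. Each product is a bicycle: a five-membered ring of C1, N4, O3, C6 and C9, with a carbon-nitrogen double bond, fused along C9-C6 to the six-membered ring, which keeps its ketone.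

The zero of both barriers is the separated molecules; one set of geometries, from B3LYP-D3(BJ)/def2-SVP, serves both levels; gaps of 1.0 kcal/mol or less are left uncalled; the kind of energy and the medium stay the same throughout: electronic energy, in the gas phase.

The chloro member comes to a barrier of 15.2 kcal/mol at M06-2X/def2-TZVP, the methoxy member to one of 10.0 kcal/mol: the methoxy member has the lower one, by 5.2 kcal/mol.

At ωB97M-V/def2-TZVP the calculation gives 11.8 kcal/mol for the chloro member and 7.5 kcal/mol for the methoxy member; between the two lies a gap of 4.3 kcal/mol, the methoxy member being the lower.

With the change of level the chloro member's barrier moves by -3.4 kcal/mol and the methoxy member's by -2.5 kcal/mol; the methoxy member's barrier less the chloro member's makes a gap of -5.2 kcal/mol before the change and of -4.3 kcal/mol after, a move of 0.9 kcal/mol.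

Over 865 counted pairs, made of 961 reactions of this class, 3.1 kcal/mol is the median size of a barrier's move and 0.2 kcal/mol that of a gap's; eight of ten gaps move by 0.6 kcal/mol or less; the order that is called at M06-2X/def2-TZVP, in 479 pairs, stands at ωB97M-V/def2-TZVP in 462, is turned round in none and is too close to call in 17; the count holds this pair too.

When a further pair of the class is taken up, the gap at ωB97M-V/def2-TZVP is estimated as the gap at M06-2X/def2-TZVP, plus or minus 0.6 kcal/mol in eight cases of ten; a single barrier is another matter: its median move, 3.1 kcal/mol, is at least twice the gap's, 0.2 kcal/mol; how true either level is lies outside these numbers.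

With 0.9 kcal/mol, the move of this pair's gap lies beyond the 0.6 kcal/mol that eight of ten keep; the methoxy member has the lower barrier at M06-2X/def2-TZVP and at ωB97M-V/def2-TZVP alike: the order holds.

How often such an estimate holds was counted on some computed cases of the class; for further cases it may hold less often.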